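I begin with the drawing, atom by atom. The step as drawn is `CC(=O)N(C)c1ccc(/[N:5]=[C:2](\C)[N:4]=[N+:6]=[N-:9])cc1>>CC(=O)N(C)c1ccc(-[n:5]2[c:2](C)[n:4][n:6][n:9]2)cc1`. N5 carries the aryl ring and is double-bonded to C2. C2 carries a methyl group and is also bonded to N4. N4, N6 and N9 make up the azide chain, with the plus charge on N6 and the minus charge on N9. In the para position of the aryl ring sits a nitrogen bearing a methyl group and an acetyl group. Neither of those two groups is touched in the drawing. On the right, N9 is bonded to N5. N5-N9 is the new bond. The new ring holds N5, C2, N4, N6 and N9, five atoms in all.

As drawn, from left to right, this step is an azide-tetrazole ring closure.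

So I have three questions. How high is the barrier? Does that number move when I change the kind of energy? Does it move when I change the level on the same geometries?

I fix my reference now: energies are given in electronic energy at ωB97M-V/def2-TZVP//B3LYP-D3(BJ)/def2-SVP in the gas phase, unless something else is named, and a barrier is counted from the minimum at the reactant end of the path. I write down the starting value, and this step has a barrier in electronic energy above the minimum at the reactant end of the path at ωB97M-V/def2-TZVP//B3LYP-D3(BJ)/def2-SVP in the gas phase that comes to 15.1 kcal/mol.

Now I go through the kinds of energy, one at a time. With the zero-point term included, the step shows a barrier in electronic energy with zero-point energy above the minimum at the reactant end of the path at ωB97M-V/def2-TZVP//B3LYP-D3(BJ)/def2-SVP in the gas phase that comes to 14.6 kcal/mol. Beside it I place the same move on the geometry's own level: going from electronic energy to electronic energy with zero-point energy at B3LYP-D3(BJ)/def2-SVP in the gas phase moves the barrier, counted from the minimum at the reactant end of the path, by 0.5 kcal/mol, which counts as about the same. Enthalpy is my next stop, and here the step has a barrier in enthalpy above the minimum at the reactant end of the path at ωB97M-V/def2-TZVP//B3LYP-D3(BJ)/def2-SVP in the gas phase that comes to 14.1 kcal/mol. Then comes free energy, where I note a barrier in free energy (harmonic, 1 atm) above the minimum at the reactant end of the path at ωB97M-V/def2-TZVP//B3LYP-D3(BJ)/def2-SVP in the gas phase that comes to 15.0 kcal/mol. I check the same move on the geometry's own level too: going from electronic energy to free energy (harmonic, 1 atm) at B3LYP-D3(BJ)/def2-SVP in the gas phase moves the barrier, counted from the minimum at the reactant end of the path, by 0.1 kcal/mol, which counts as about the same. Treating the low modes differently, the step shows a barrier in free energy (low modes after Grimme, 1 atm) above the minimum at the reactant end of the path at ωB97M-V/def2-TZVP//B3LYP-D3(BJ)/def2-SVP in the gas phase that comes to 15.0 kcal/mol.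

The standard state of a dissolved species is the reference concentration at which its free energy is counted. Switching to that reference, I note a barrier in free energy (harmonic, 1 M) above the minimum at the reactant end of the path at ωB97M-V/def2-TZVP//B3LYP-D3(BJ)/def2-SVP in the gas phase that comes to 15.0 kcal/mol. With both changes in place, the step has a barrier in free energy (low modes after Grimme, 1 M) above the minimum at the reactant end of the path at ωB97M-V/def2-TZVP//B3LYP-D3(BJ)/def2-SVP in the gas phase that comes to 15.0 kcal/mol.

Now I hold the geometries still and change the method alone. The barrier in electronic energy above the minimum at the reactant end of the path in the gas phase, always with the saddle point and the minima on both sides as optimised at B3LYP-D3(BJ)/def2-SVP, comes to 14.4 kcal/mol at B3LYP-D3(BJ)/def2-SVP, 13.1 kcal/mol at B3LYP/6-31G(d), 12.4 kcal/mol at B3LYP-D3(BJ)/6-31G(d), 15.8 kcal/mol at M06-2X/6-31G(d) and 15.1 kcal/mol at ωB97M-V/def2-TZVP. I take each shift on its own, against the geometry's own level. Going from B3LYP-D3(BJ)/def2-SVP to B3LYP/6-31G(d)//B3LYP-D3(BJ)/def2-SVP, in electronic energy in the gas phase, lowers the barrier, counted from the minimum at the reactant end of the path, by 1.3 kcal/mol. I put the second one beside it: going from B3LYP-D3(BJ)/def2-SVP to B3LYP-D3(BJ)/6-31G(d)//B3LYP-D3(BJ)/def2-SVP, in electronic energy in the gas phase, lowers the barrier, counted from the minimum at the reactant end of the path, by 2.0 kcal/mol. The third one completes my list: going from B3LYP-D3(BJ)/def2-SVP to M06-2X/6-31G(d)//B3LYP-D3(BJ)/def2-SVP, in electronic energy in the gas phase, raises the barrier, counted from the minimum at the reactant end of the path, by 1.4 kcal/mol.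

Where does the step lead? The path shows a -11.0 kcal/mol reaction energy in electronic energy between the minima at the two ends of the path at B3LYP-D3(BJ)/def2-SVP in the gas phase. The step has a -17.1 kcal/mol reaction energy in electronic energy between the minima at the two ends of the path at ωB97M-V/def2-TZVP//B3LYP-D3(BJ)/def2-SVP in the gas phase.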